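Trust nothing that cannot be traced to an atom. At the reactant end of the path stand two molecules, the alkyne `C#Cc1ccc(Br)cc1` and the sulfenic acid `CSO`. Drawn with labels, the change is `Brc1ccc([C:6]#[CH:2])cc1.C[S:3][OH:5]>>C[S@@:3](/[CH:2]=[CH:6]/c1ccc(Br)cc1)=[O:5]`.

The step drawn here, read from left to right, is a syn addition of a sulfenic acid to an alkyne over five centres, giving the vinyl sulfoxide.

Now read the atoms. C6 carries the ring with its bromine and is triply bonded to C2, which carries the terminal hydrogen. S3 carries a methyl group and is bonded to O5, and O5 holds H5, the hydrogen that changes partners. On the right of the arrow, in `C[S@:3](=[O:5])/[CH:2]=[CH:6]/c1ccc(Br)cc1`, the former H5 stands on C6, S3 is bonded to C2, and C6 and C2 are drawn joined by a double bond, as are S3 and O5. So two bonds must form and one must break: C6-H5 forms, C2-S3 forms, O5-H5 breaks. Three matters stay open: where the transition state lies, how high it stands, and whether the bonds change together.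

Two conventions come before any number. What follows is electronic energy at B3LYP-D3(BJ)/def2-SVP in the gas phase, with each barrier counted from the complex of the two partners, wherever nothing else is named. In the same way, by bond order is meant the Wiberg bond order in the IAO basis.

Now the atoms themselves, with O5 holding H5. How far does H5 stand from C6, and S3 from C2, near the start of the stretch? 2% into the stretch of the path in which the bonds change, the electronic energy at B3LYP-D3(BJ)/def2-SVP in the gas phase stands at 10.2 kcal/mol above the complex of the two partners; C6-H5 is 1.97 Å long (bond order 0.06), C2-S3 is 2.84 Å long (0.07), O5-H5 is 0.99 Å long (0.80).

The saddle point is the next thing to pin down. Where does it lie? 49% of the stretch of the path in which the bonds change lies before the transition state. How high does it stand? The calculation gives an 18.9 kcal/mol barrier in electronic energy above the complex of the two partners at B3LYP-D3(BJ)/def2-SVP in the gas phase. Right beside it stands a 20.8 kcal/mol barrier in electronic energy above the complex of the two partners at ωB97M-V/def2-TZVP//B3LYP-D3(BJ)/def2-SVP in the gas phase. How far have the bond changes come there? Judged by how far the bond changes have come at the transition state, 39% on average (under 40% early, over 60% late), the transition state is early; the per cent of the stretch says where it lies on the way, which is another measure.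

H5 is the atom shared by two of the bonds. Do O5-H5 and C6-H5 change together or one after the other? Along the path O5-H5 and C6-H5 change together. And at the transition state, is one of the two further along? O5-H5 and C6-H5 are about equally far along at the transition state. And where does C2-S3 reach the middle of its change? C2-S3 has made half of its change by 50% of the stretch of the path in which the bonds change. Along the path the bonds change in one stage.

One check remains, on the atoms that have taken new partners. What lengths do C6-H5, C2-S3 and O5-H5 reach at the last point of the stretch? 100% into the stretch of the path in which the bonds change, the electronic energy at B3LYP-D3(BJ)/def2-SVP in the gas phase stands at 7.9 kcal/mol below the complex of the two partners; C6-H5 is 1.10 Å long (bond order 0.86), C2-S3 is 1.87 Å long (0.84), O5-H5 is 1.89 Å long (0.06). At 100% of that stretch the path is not yet at its end: the energy there lies 8.8 kcal/mol above the minimum at the product end of the path. The step comes with a -16.7 kcal/mol reaction energy in electronic energy between the minima at the two ends of the path at B3LYP-D3(BJ)/def2-SVP in the gas phase. A basis as small as def2-SVP describes oxidised sulfur poorly. B3LYP-D3(BJ)/def2-SVP puts this step's reaction energy too high: on the same geometries ωB97M-V/def2-TZVP gives -25.0 kcal/mol.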